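The reactant `C[CH2:7][CH2:3][CH2:9][C:5](C)([NH2:8])O` is an open chain with one heavily substituted carbon. C5 carries four different neighbours: a methyl group, a hydroxyl group, the amino nitrogen N8 and the chain carbon C9. From C9 the chain runs on through C3 to C7, and C7 bears the terminal methyl group. H8 is one of the two hydrogens on N8. With labels the step is written `C[CH2:7][CH2:3][CH2:9][C:5](C)(O)[NH2:8]>>[H]/[N:8]=[C:5](/C)O.[CH2:3]=[CH2:9].C[CH3:7]`.

Set the reactant beside the products and the bookkeeping is simple. N8-H8 breaks and C7-H8 forms, so the hydrogen sits on nitrogen in the reactant and on carbon in the product. C5-C9 breaks and C3-C7 breaks, which cuts the chain into three molecules. C7 and its methyl group, with H8 added, make up `C[CH3:7]`. C9 and C3 make up `[CH2:3]=[CH2:9]`, where C9-C3 rises to a double bond. What remains around C5 is `[H]/[N:8]=[C:5](/C)O`, where C5-N8 rises to a double bond while the hydroxyl and methyl groups stay on C5. The six reacting atoms H8, N8, C5, C9, C3 and C7 close a ring at the transition state.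

What would a chemist guess from the drawing alone? The forecaster pictured a cyclic fragmentation in which all bonds change in one event. It reasoned that the hydroxyl oxygen and the nitrogen lone pair would support C5 as C9 leaves, and it expected this to ease the climb. The forecaster thought that the barrier would be that of an ordinary thermal cleavage of this cyclic kind. The forecaster argued that the cleavage of C5-C9 creates the electron demand at C5, so it expected this bond to be further along than N8-H8. It expected a considerably stretched C5-C9, and it expected H8 to be still closer to N8 than to C7, with N8-H8 extended but unbroken.

Now the geometry of the saddle point. The calculation gives 1.59 Å for C7-H8 and 1.14 Å for N8-H8 and 2.23 Å for C5-C9 and 2.45 Å for C3-C7 at the transition state. On the carbon-carbon distance next to C5: the forecast of 2.22 Å for C5-C9 came out 0.01 Å too short, which counts as a hit. On the bond from nitrogen to hydrogen: the forecast of 1.32 Å for N8-H8 came out 0.18 Å too long.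

Distances of different kinds of bond are awkward to compare directly, and bond orders help here; the charges are IAO charges and the bond orders are of Wiberg's kind, in the IAO basis, at B3LYP-D3(BJ)/def2-SVP on the data set's geometries. For the two carbon-carbon bonds the calculation finds that C5-C9 has made 66% of its change in bond order at the transition state, and C3-C7 has made 66% of its change in bond order. For the hydrogen the calculation finds that N8-H8 has made 31% of its change in bond order, and C7-H8 has made 26% of its change in bond order. On the pair of bonds at C5 and N8: the blind forecast that C5-C9 would be further along than N8-H8 at the transition state holds: at the transition state, N8-H8 is less advanced than C5-C9. The two bonds that become double show a C9-C3 bond order of 1.56 at the transition state and a C5-N8 bond order of 1.35. Where does the electron density sit on the carbon that receives the hydrogen, and on C5? The calculation puts -0.43 e on C7 and 0.37 e on C5. For the ring as a whole, on average the four forming and breaking bonds stand at 47% of their change in bond order, and the transition state is central.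

How high is the climb? On conventions: energies are given in electronic energy at B3LYP-D3/TZVP in the gas phase, unless something else is named, and a barrier is counted from the reactant as the data set optimised it on its own. The energies are the RGD1 data set's own, at B3LYP-D3/TZVP; the set assigned the saddle point to this reaction with a trained classifier and reports no path followed from it at a DFT level; bond orders and charges are ours, at B3LYP-D3(BJ)/def2-SVP on the data set's geometries. The calculation gives a 96.8 kcal/mol barrier in electronic energy at B3LYP-D3/TZVP in the gas phase (above the reactant as the data set optimised it on its own). On the height: the blind forecast of 60.0 kcal/mol for the barrier in electronic energy at B3LYP-D3/TZVP in the gas phase (above the reactant as the data set optimised it on its own) came out 36.8 kcal/mol too low. Comparing the two sides, the calculation gives a 27.3 kcal/mol reaction energy in electronic energy at B3LYP-D3/TZVP in the gas phase (between the molecules of the two sides, each as the data set optimised it on its own). For the way back, from three molecules to one, it gives a reverse barrier of 69.5 kcal/mol in electronic energy at B3LYP-D3/TZVP in the gas phase (above the separate products, each as the data set optimised it on its own).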